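`[H]/N=[C-:4]/[CH:8]=[CH:9]\[N+:7](=[CH2:1])[CH3:3]`

Two bonds carry this step: C3-N7 breaks and C3-C4 forms. The methyl carbon C3 leaves the positively charged nitrogen N7 and ends on C4, the carbon that is drawn with the negative charge. The starting material is `[H]/N=[C-:4]/[CH:8]=[CH:9]\[N+:7](=[CH2:1])[CH3:3]`. In it N7 holds three carbon neighbours: the methylene carbon C1, the methyl carbon C3 and the alkene carbon C9. C4 lies at the other end of the chain, joined to C8 and doubly bonded to the nitrogen that bears a hydrogen. The product is `[H]/N=[C:4](/[CH:8]=[CH:9]\[N:7]=[CH2:1])[CH3:3]`. Both formal charges are gone, N7 keeps its double bond to C1 and its single bond to C9, and C4 now bears the methyl group. Nothing else in the drawing moves; the atoms between N7 and C4, namely C9 and C8, stay where they are in the chain.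

A methyl group handed from nitrogen to carbon within one molecule is something I want a number for. How high is the barrier? And how far does that number differ when the energy is taken at another level on the same set of structures? The saddle point and the minima on both sides of it were optimised at B3LYP-D3(BJ)/def2-SVP. As a convention, what follows is electronic energy at B3LYP-D3(BJ)/def2-SVP in the gas phase wherever nothing else is named, with each barrier counted from the minimum at the reactant end of the path.

The shifts come before the barriers. For the level without the dispersion term, in electronic energy in the gas phase, the change from B3LYP-D3(BJ)/def2-SVP to B3LYP/def2-SVP//B3LYP-D3(BJ)/def2-SVP moves the barrier, counted from the minimum at the reactant end of the path, by 1.0 kcal/mol, which counts as about the same. Next in the series, in electronic energy in the gas phase, the change from B3LYP-D3(BJ)/def2-SVP to M06-2X/def2-TZVP//B3LYP-D3(BJ)/def2-SVP raises the barrier, counted from the minimum at the reactant end of the path, by 5.0 kcal/mol. For the remaining level, in electronic energy in the gas phase, the change from B3LYP-D3(BJ)/def2-SVP to ωB97M-V/def2-TZVP//B3LYP-D3(BJ)/def2-SVP raises the barrier, counted from the minimum at the reactant end of the path, by 3.2 kcal/mol.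

Now the barriers themselves, in the same order of levels: on the geometries optimised at B3LYP-D3(BJ)/def2-SVP, the saddle point's and those of the minima on both sides, the barrier in electronic energy above the minimum at the reactant end of the path in the gas phase comes to 38.6 kcal/mol at B3LYP-D3(BJ)/def2-SVP, 39.5 kcal/mol at B3LYP/def2-SVP, 43.6 kcal/mol at M06-2X/def2-TZVP and 41.8 kcal/mol at ωB97M-V/def2-TZVP.

What does the methyl transfer pay back once the charges are gone? At the geometry's own level the computed result is a reaction energy of -43.4 kcal/mol in electronic energy between the minima at the two ends of the path at B3LYP-D3(BJ)/def2-SVP in the gas phase. With the dispersion term left out, the methyl shift shows a reaction energy of -43.8 kcal/mol in electronic energy between the minima at the two ends of the path at B3LYP/def2-SVP//B3LYP-D3(BJ)/def2-SVP in the gas phase. The third level yields a reaction energy of -45.1 kcal/mol in electronic energy between the minima at the two ends of the path at M06-2X/def2-TZVP//B3LYP-D3(BJ)/def2-SVP in the gas phase. The fourth assigns the step a reaction energy of -49.4 kcal/mol in electronic energy between the minima at the two ends of the path at ωB97M-V/def2-TZVP//B3LYP-D3(BJ)/def2-SVP in the gas phase.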